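To the forecaster the first thought on seeing `C/[C:7](C[CH:8](N)[CH:4]=O)=[CH:6]\N` and `C[C:7]1([CH:6](N)[CH:4]=O)C[CH:8]1N` was that the reacting atoms should not line up as an orderly cyclic array of electrons. Read off the drawings alone, the change is this. C4 is the formyl carbon, attached in the reactant to C8, which also bears an amino group and a methylene link to C7. C7 carries a methyl group and is doubly bonded to C6, the carbon with the second amino group. In the product C4 stands on C6, and C7, the methylene carbon and C8 make up a three-membered ring. C8-C4 breaks, C4-C6 forms, C8-C7 forms, and C7-C6 drops to a single bond.

The forecaster reasoned that the migrating carbon would be only partly bonded to its old and its new partner at the top of the path. It thought that the formyl group would let C4 tolerate that condition, and that the amino group on C8 would support C8 as the bond to C4 stretches. The forecaster argued that the amino group on C6 would feed the double bond, so that C7 would be the natural terminus for C8 and that C6 would take up C4. The barrier was expected to come down through these substituents compared with a bare hydrocarbon, but the forecaster judged that exchanging the amino-substituted double bond for a small ring would still be costly. The forecaster expected the product to lie above the reactant, and it reasoned that the transition state should therefore look like the product. Both forming bonds were expected to be already short there. The forecaster pictured C8 as starting close to C7, whereas C4 would have to swing over to C6, so it guessed the ring-closing contact to be the shorter of the two.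

The calculation locates a saddle point in which the reacting atoms C4, C6, C7 and C8 form a ring of four atoms. For the ring-closing contact, the optimised structure has C8-C7 at 2.11 Å at the transition state, against C8-C7 at 1.51 Å at the product end of the path. The blind forecast of 2.05 Å for C8-C7 at the transition state is 0.06 Å shorter than the calculated value and counts as a hit. The bond that receives the formyl carbon comes next, and the same structure shows C4-C6 at 1.64 Å. On this distance, the forecast of 2.15 Å for C4-C6 is 0.51 Å longer than the calculated value. The guess that the ring-closing contact would be the shorter of the two forming bonds does not hold: C4-C6 is the shorter. The bond being given up appears with C8-C4 at 1.94 Å, to be set beside C8-C4 at 1.53 Å at the reactant end of the path.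

How far each bond has come is a question for the bond orders, and the bond orders are of Wiberg's kind, in the IAO basis and the charges are IAO charges, at B3LYP-D3(BJ)/def2-SVP. By that count C4-C6 has made 81% of its change in bond order at the transition state, while C8-C7 has made 22% of its change in bond order. For the breaking bond, C8-C4 has made 42% of its change in bond order. The calculation also assigns a synchronicity of 0.67 at the transition state, and the path runs in one stage. Over the set, the three forming and breaking bonds have made 48% of their change in bond order on average at the transition state. As to where the saddle point lies between its two ends, the blind forecast that the transition state would be late does not hold: the saddle point is central.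

The energies remain, and a convention is needed for them: unless something else is named, an energy here is an electronic energy at ωB97M-V/def2-TZVP on geometries from B3LYP-D3(BJ)/def2-SVP in the gas phase, and a barrier is counted from the minimum at the reactant end of the path. The two ends of the path are separated by a reaction energy of 7.0 kcal/mol in electronic energy between the minima at the two ends of the path at ωB97M-V/def2-TZVP//B3LYP-D3(BJ)/def2-SVP in the gas phase. For the height of the saddle point, with the saddle point and the minima on both sides kept as optimised at B3LYP-D3(BJ)/def2-SVP, the barrier in electronic energy above the minimum at the reactant end of the path in the gas phase comes to 68.5 kcal/mol at B3LYP-D3(BJ)/def2-SVP, 71.5 kcal/mol at M06-2X/def2-TZVP and 70.7 kcal/mol at ωB97M-V/def2-TZVP. The blind forecast of 48.0 kcal/mol for the barrier in electronic energy above the minimum at the reactant end of the path at ωB97M-V/def2-TZVP//B3LYP-D3(BJ)/def2-SVP in the gas phase lies 22.7 kcal/mol under the calculated value.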